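`Fc1ccccc1[C:6]#[C:7][CH2:3][B:8]1OCCO1.[CH2:1]=[O:2]`

Look at three bonds in this step, C6-C1 and B8-O2 to be made and C3-B8 to be broken: `Fc1ccccc1[C:6]#[C:7][CH2:3][B:8]1OCCO1.[CH2:1]=[O:2]>>Fc1ccccc1[C:6](=[C:7]=[CH2:3])[CH2:1][O:2][B:8]1OCCO1`.

The step drawn here, read from left to right, is a propargylboration of an aldehyde, in which the far end of the triple bond takes the carbonyl carbon over a ring of six.

What do you have on the left? There are two molecules. One is `Fc1ccccc1[C:6]#[C:7][CH2:3][B:8]1OCCO1`, an alkyne whose triple bond joins C6 and C7. C6 carries an ortho-fluorophenyl ring. C7 is joined to the methylene carbon C3, and C3 holds the boron B8. What is B8 part of? It is the boron of a cyclic ester of ethylene glycol. The other molecule is `[CH2:1]=[O:2]`, formaldehyde, with two hydrogens on C1 and a double bond from C1 to O2.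

And on the right? You have a single molecule, `C=C=C(COB1OCCO1)c1ccccc1F`, which is an allene and a borate ester in one.

Which atoms take part in the ring of six? Trace them in order: C6, C1, O2, B8, C3, C7, and back to C6. Now take the changes one at a time. C6-C1 forms, and the former carbonyl carbon is now a methylene carbon on C6. O2-C1 drops to a single bond. B8-O2 forms, and C3-B8 is lost, which leaves the boron on oxygen alone.

What becomes of the triple bond? C6-C7 is triple on the left and double on the right, and C7-C3 rises to a double bond. C6, C7 and C3 are the three carbons of the allene, with C3 as its methylene end.

For both reaction energies the reactant side's energy is taken off the product side's: a difference between the separate, relaxed molecules of the two sides; throughout this class two molecules become one; energies, geometries and harmonic frequencies alike come from B3LYP-D3(BJ)/def2-SVP, gas phase; 298.15 K, every species an ideal gas at 1 atm; the entropy term means minus the temperature times the entropy of the product side less that of the reactant side, so lost entropy shows as a plus.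

This step's reaction energy is -47.7 kcal/mol in electronic energy and -30.3 kcal/mol in free energy: a correction of +17.4 kcal/mol.

By itself the entropy term is +14.4 kcal/mol: of two molecules' translation and rotation only one molecule's is left in the product; beside the entropy term stands +3.0 kcal/mol of zero-point energy and thermal enthalpy.

Over 30,148 computed steps of every class in which two molecules become one (up to 28 non-hydrogen atoms), the median correction is +18.1 kcal/mol, four in five from +16.0 kcal/mol to +19.8 kcal/mol; so the rule by the count of molecules reads, for a step of no known class: its electronic reaction energy plus 18.1 kcal/mol, with 2.1 kcal/mol as the margin. That margin comes from the classes counted, most of them cycloadditions, and does not hold for every class: many steps that join two molecules add only about 15 kcal/mol.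

+16.4 kcal/mol is the median correction of 48 counted steps of this one class; four in five of them lie from +14.9 kcal/mol to +17.6 kcal/mol; this step's own correction lies inside that range.

The class's own rule puts the reaction energy in free energy of a further step of the class at its electronic reaction energy plus 16.4 kcal/mol, margin 1.5 kcal/mol (how far that range reaches from its median: at least four in five of the counted steps stay within that margin); neither margin says how accurate a reaction energy is at this level: each measures the spread of the correction.

On this step, by the count of molecules alone, -47.7 kcal/mol plus 18.1 kcal/mol gives -29.6 kcal/mol, which lies 0.7 kcal/mol from the computed -30.3 kcal/mol: inside the count's margin of 2.1 kcal/mol.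

With the class's median instead, -47.7 kcal/mol plus 16.4 kcal/mol makes -31.3 kcal/mol, 1.0 kcal/mol away from the computed -30.3 kcal/mol, inside the class's margin of 1.5 kcal/mol; of the two the rule by the count of molecules lands nearer.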